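`[CH:6]#[N+:5][CH2-:3].O=[N+]([O-])c1ccc([C:2]#[CH:7])cc1`

We have two new bonds to make on this board, C6-C7 and C3-C2, in `[CH:6]#[N+:5][CH2-:3].O=[N+]([O-])c1ccc([C:2]#[CH:7])cc1>>O=[N+]([O-])c1ccc([C:2]2=[CH:7][CH:6]=[N:5][CH2:3]2)cc1`. Nothing on the drawing breaks outright. C3 is the methylene carbon with the formal negative charge, joined to N5, which carries the formal positive charge, and C6 is the terminal carbon on the far side of N5. On the other partner, C2 bears the aromatic ring with its nitro group, and C7 is the terminal carbon. C7-C2 and N5-C6 are each drawn triple on the left and double on the right. The product as drawn is a five-membered ring with one nitrogen in it. As drawn, from left to right, this step is a 1,3-dipolar cycloaddition of a nitrile ylide to an alkyne.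

How high is the saddle point between these partners, and which number do we mean when we say "the barrier"? How far does that number travel when we change what we count, the method, or the surroundings? We need a convention to start from: the level is ωB97M-V/def2-TZVP//B3LYP-D3(BJ)/def2-SVP in the gas phase, the energies are given in electronic energy and a barrier is counted from the separated molecules, unless something else is named. Bare electronic energy is our starting point, and here the calculation finds a barrier of 7.3 kcal/mol at ωB97M-V/def2-TZVP//B3LYP-D3(BJ)/def2-SVP in the gas phase, in electronic energy, above the separated molecules.

Now let us go through the kinds of energy. Zero-point energy is the vibrational energy that a molecule retains even in its lowest vibrational state. Counting it, we have a barrier of 8.2 kcal/mol at ωB97M-V/def2-TZVP//B3LYP-D3(BJ)/def2-SVP in the gas phase, in electronic energy with zero-point energy, above the separated molecules. Enthalpy is the next kind, and there the saddle point shows a barrier of 7.9 kcal/mol at ωB97M-V/def2-TZVP//B3LYP-D3(BJ)/def2-SVP in the gas phase, in enthalpy, above the separated molecules. On to free energy, where the harmonic treatment brings a barrier of 18.8 kcal/mol at ωB97M-V/def2-TZVP//B3LYP-D3(BJ)/def2-SVP in the gas phase, in free energy (harmonic, 1 atm), above the separated molecules. The low modes can be handled after Grimme, and that treatment brings a barrier of 19.7 kcal/mol at ωB97M-V/def2-TZVP//B3LYP-D3(BJ)/def2-SVP in the gas phase, in free energy (low modes after Grimme, 1 atm), above the separated molecules. The standard state is the remaining choice of this kind. On the other standard state, the harmonic treatment stands at a barrier of 16.9 kcal/mol at ωB97M-V/def2-TZVP//B3LYP-D3(BJ)/def2-SVP in the gas phase, in free energy (harmonic, 1 M), above the separated molecules. The treatment after Grimme stands at a barrier of 17.8 kcal/mol at ωB97M-V/def2-TZVP//B3LYP-D3(BJ)/def2-SVP in the gas phase, in free energy (low modes after Grimme, 1 M), above the separated molecules.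

Next we hold the structures fixed and vary only the method. Level after level on the same structures (the saddle point and the minima on both sides, from B3LYP-D3(BJ)/def2-SVP), the barrier in electronic energy above the separated molecules in the gas phase reads 3.3 kcal/mol at B3LYP-D3(BJ)/def2-SVP, 4.3 kcal/mol at M06-2X/6-31G(d), 7.9 kcal/mol at ωB97X-D/def2-TZVP and 7.3 kcal/mol at ωB97M-V/def2-TZVP. Against the geometry's own level, in electronic energy in the gas phase, the change from B3LYP-D3(BJ)/def2-SVP to M06-2X/6-31G(d)//B3LYP-D3(BJ)/def2-SVP moves the barrier, counted from the separated molecules, by 1.0 kcal/mol: the two values count as about the same. Against that same level again, in electronic energy in the gas phase, the change from B3LYP-D3(BJ)/def2-SVP to ωB97X-D/def2-TZVP//B3LYP-D3(BJ)/def2-SVP raises the barrier, counted from the separated molecules, by 4.6 kcal/mol.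

The surroundings come last, through continuum models of two solvents. For the first solvent, the barrier, counted from the separated molecules, moves by 0.8 kcal/mol on the way from the gas phase into a conductor-like polarizable continuum model of acetonitrile, at B3LYP-D3(BJ)/def2-SVP, in electronic energy: the two values count as about the same. With its second model, the barrier, counted from the separated molecules, moves by 0.6 kcal/mol on the way from the gas phase into the SMD (solvation model based on density) continuum model of acetonitrile, at B3LYP-D3(BJ)/def2-SVP, in electronic energy: the two values count as about the same. For the second solvent, the barrier, counted from the separated molecules, moves by 0.5 kcal/mol on the way from the gas phase into a conductor-like polarizable continuum model of toluene, at B3LYP-D3(BJ)/def2-SVP, in electronic energy: the two values count as about the same. With its second model, the barrier, counted from the separated molecules, moves by 0.3 kcal/mol on the way from the gas phase into the SMD (solvation model based on density) continuum model of toluene, at B3LYP-D3(BJ)/def2-SVP, in electronic energy: the two values count as about the same.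

Where does the step lead? The step carries a reaction energy of -89.7 kcal/mol at B3LYP-D3(BJ)/def2-SVP in the gas phase, in electronic energy, between the minima at the two ends of the path. It also carries a reaction energy of -92.9 kcal/mol at ωB97M-V/def2-TZVP//B3LYP-D3(BJ)/def2-SVP in the gas phase, in electronic energy, between the minima at the two ends of the path.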